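Two molecules meet in `Br[C:3]#[N+:1][O-:9].C[C:6](Oc1ccccc1)=[CH2:7]>>C[C@@:6]1(Oc2ccccc2)[C:3](Br)=[N:1][O:9][CH2:7]1`. In the first, a bromine atom sits on C3, C3 is triple-bonded to N1, and N1, with a formal positive charge, carries O9, with a formal negative charge. In the second, C6 bears a methyl group and a phenoxy group, and a double bond joins it to C7, a methylene end. The step drawn here, read from left to right, is a 1,3-dipolar cycloaddition of a nitrile oxide to an alkene. Two bonds form, C3-C6 and O9-C7, and a ring of five atoms closes: C3, N1, O9, C7, C6. C6-C7 drops to a single bond. In the ring as drawn, C3 keeps its bromine and is double-bonded to N1, and C6 keeps its methyl and phenoxy groups.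

How high does the saddle point between these two ends lie? From which starting point is that height counted? What happens to the number when the energy is taken by other methods on the same geometries? Unless the sentence names something else, read every energy as electronic energy at ωB97M-V/def2-TZVP on geometries from B3LYP-D3(BJ)/def2-SVP in the gas phase and every barrier as measured from the separated molecules. For this cycloaddition the calculation finds a barrier of 15.9 kcal/mol in electronic energy above the separated molecules at ωB97M-V/def2-TZVP//B3LYP-D3(BJ)/def2-SVP in the gas phase.

The two molecules also form a complex at the reactant end of the path, and this minimum offers a second starting point. The same saddle point then carries a barrier of 21.4 kcal/mol in electronic energy above the complex of the two partners at ωB97M-V/def2-TZVP//B3LYP-D3(BJ)/def2-SVP in the gas phase. How far apart do the two zeros lie? Counted from the complex of the two partners the barrier in electronic energy at B3LYP-D3(BJ)/def2-SVP in the gas phase is 8.0 kcal/mol higher than counted from the separated molecules. Keep basis-set superposition in mind: with a double-zeta basis, partners that sit close use each other's basis functions, so the complex and the saddle point both come out a few kcal/mol too low relative to the separated molecules.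

The next question concerns the method, with the saddle point and the minima left as they are. The barrier in electronic energy above the separated molecules in the gas phase, always with the saddle point and the minima on both sides as optimised at B3LYP-D3(BJ)/def2-SVP, comes to 9.0 kcal/mol at B3LYP-D3(BJ)/def2-SVP, 18.8 kcal/mol at M06-2X/def2-TZVP, 15.1 kcal/mol at ωB97X-D/def2-SVP, 18.4 kcal/mol at ωB97X-D/def2-TZVP and 15.9 kcal/mol at ωB97M-V/def2-TZVP. Three of the methods can also be held against the method that produced the geometries. Set against B3LYP-D3(BJ)/def2-SVP, M06-2X/def2-TZVP//B3LYP-D3(BJ)/def2-SVP raises the barrier, counted from the separated molecules, by 9.8 kcal/mol; both barriers are in electronic energy in the gas phase. One functional appears in this series with two basis sets, and each of the two has a shift of its own. Set against B3LYP-D3(BJ)/def2-SVP, ωB97X-D/def2-SVP//B3LYP-D3(BJ)/def2-SVP raises the barrier, counted from the separated molecules, by 6.1 kcal/mol; both barriers are in electronic energy in the gas phase. Set against B3LYP-D3(BJ)/def2-SVP, ωB97X-D/def2-TZVP//B3LYP-D3(BJ)/def2-SVP raises the barrier, counted from the separated molecules, by 9.4 kcal/mol; both barriers are in electronic energy in the gas phase.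

Where does the step lead? The step has a reaction energy that comes to -46.9 kcal/mol in electronic energy between the minima at the two ends of the path at ωB97M-V/def2-TZVP//B3LYP-D3(BJ)/def2-SVP in the gas phase. The same path shows a reaction energy that comes to -38.3 kcal/mol in electronic energy between the minima at the two ends of the path at B3LYP-D3(BJ)/def2-SVP in the gas phase.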